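The bonds to make and break all stand in this drawing: `O=[N+]([O-])c1cccc([C:8]#[CH:7])c1.C1CO[BH:5]O1>>O=[N+]([O-])c1cccc(/[CH:8]=[CH:7]/[B:5]2OCCO2)c1`. C7-B5 forms, C8-H5 forms, and B5-H5 breaks.

As drawn, from left to right, this step is a hydroboration of an alkyne by a free monomeric borane, boron and hydrogen adding to one side over four centres.

On the left, C7 is the end carbon of the alkyne and carries one hydrogen of its own. C8 is the carbon attached to the benzene ring, which also bears a nitro group meta to the alkyne. B5 stands in a five-membered ring with two oxygens and two carbons, and H5 is the one hydrogen on boron. On the right, boron is attached to the end carbon C7 and the former H5 is attached to C8. The triple bond between those two carbons is drawn as a double bond, with the boron ring and the benzene ring trans across it. The nitro group and the ring with the two oxygens are drawn unchanged.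

For a chemist planning this step, the questions are plain. How much energy does it take to reach the saddle point? How far does that number differ from one level of theory to another? And how much energy comes back once the product is made?

The saddle point and the minima on both sides were optimised at B3LYP-D3(BJ)/def2-SVP. The two other levels here, B3LYP/6-31G(d) and PBE0-D3(BJ)/def2-SVP, are single points on those structures. For what comes next, unless the sentence names something else, read every energy as electronic energy at B3LYP-D3(BJ)/def2-SVP in the gas phase and every barrier as measured from the separated molecules.

Start with the shifts, taking the other levels one at a time. With B3LYP-D3(BJ)/def2-SVP as the reference, B3LYP/6-31G(d)//B3LYP-D3(BJ)/def2-SVP gives a barrier, counted from the separated molecules, that is 7.7 kcal/mol higher, in electronic energy in the gas phase. For the other single point, with B3LYP-D3(BJ)/def2-SVP as the reference, PBE0-D3(BJ)/def2-SVP//B3LYP-D3(BJ)/def2-SVP gives a barrier, counted from the separated molecules, that is 6.5 kcal/mol lower, in electronic energy in the gas phase.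

Now the barriers themselves, in the same order of levels, with the geometry's own level at the head. One set of structures, the saddle point and the minima on both sides as optimised at B3LYP-D3(BJ)/def2-SVP, gives a barrier in electronic energy above the separated molecules in the gas phase of 33.5 kcal/mol at B3LYP-D3(BJ)/def2-SVP, 41.2 kcal/mol at B3LYP/6-31G(d) and 27.0 kcal/mol at PBE0-D3(BJ)/def2-SVP.

The last question is what the two sides of the drawing are worth against each other. The calculation places a reaction energy of -54.9 kcal/mol between the separate, relaxed molecules of the two sides, in electronic energy at B3LYP-D3(BJ)/def2-SVP in the gas phase on this step. Next in the order of levels comes a reaction energy of -50.2 kcal/mol between the separate, relaxed molecules of the two sides, in electronic energy at B3LYP/6-31G(d)//B3LYP-D3(BJ)/def2-SVP in the gas phase. The last of the three is a reaction energy of -59.5 kcal/mol between the separate, relaxed molecules of the two sides, in electronic energy at PBE0-D3(BJ)/def2-SVP//B3LYP-D3(BJ)/def2-SVP in the gas phase.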